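`NC(=O)[C:8](/[CH:1]=[CH:7]\[CH:3]=[CH2:6])=[CH2:9]>>NC(=O)[C:8]1=[CH:1][CH:7]=[CH:3][CH2:6][CH2:9]1`

`c1ccc(O[C:8](/[CH:1]=[CH:7]\[CH:3]=[CH2:6])=[CH2:9])cc1>>c1ccc(O[C:8]2=[CH:1][CH:7]=[CH:3][CH2:6][CH2:9]2)cc1`

Each of the two reactions drawn here, read from left to right, is a 6 pi electrocyclic ring closure.

The carbamoyl member and the phenoxy member share one carbon skeleton: an open chain of six carbons, C9, C8, C1, C7, C3 and C6, with three conjugated double bonds, C9-C8, C1-C7 and C3-C6, joined by the single bonds C8-C1 and C7-C3. The central double bond, C1-C7, is drawn cis, with C8 and C3 on the same side of it. In both reactions one new bond forms, C6-C9, between the two methylene ends of the chain, and no bond breaks. C3-C7 rises to a double bond, and C1-C8 rises to a double bond. C6-C3 drops to a single bond, C7-C1 drops to a single bond, and C8-C9 drops to a single bond. The one group that differs stands on C8: a carbamoyl group, bonded through its carbonyl carbon, in the carbamoyl member, and a phenoxy group, bonded through its oxygen, in the phenoxy member. C8 is an inner atom of the chain and is neither end of the new bond; it is bonded directly to C9, one end of that bond. Each product is a cyclohexadiene, a six-membered carbocycle with two conjugated double bonds. Its double bonds are C1-C8 and C3-C7, C6 and C9 are ring methylene carbons, and the group stands on C8.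

A gap is called only where it is larger than 1.0 kcal/mol; the numbers compared are electronic energies in the gas phase; both members' barriers are counted from the reactant at its lowest located minimum; each structure is the one optimised at B3LYP-D3(BJ)/def2-SVP, whatever the level of its energy. At B3LYP-D3(BJ)/def2-SVP the calculation gives 24.3 kcal/mol for the carbamoyl member and 26.9 kcal/mol for the phenoxy member: the carbamoyl member has the lower barrier, by 2.6 kcal/mol. At ωB97M-V/def2-TZVP the barrier is 28.0 kcal/mol for the carbamoyl member and 29.3 kcal/mol for the phenoxy member; between the two lies a gap of 1.3 kcal/mol, the carbamoyl member being the lower. The carbamoyl member's barrier moves by +3.7 kcal/mol from B3LYP-D3(BJ)/def2-SVP to ωB97M-V/def2-TZVP, the phenoxy member's by +2.4 kcal/mol; the gap, the phenoxy member's barrier less the carbamoyl member's, goes from +2.6 kcal/mol to +1.3 kcal/mol: a move of 1.3 kcal/mol. Over 108 counted pairs, made of 88 reactions of this class, the median size of a barrier's move is 2.4 kcal/mol, that of a gap's move 0.7 kcal/mol; 1.4 kcal/mol or less is the move of eight gaps in ten; where the gap is called at B3LYP-D3(BJ)/def2-SVP, in 74 pairs, the order holds at ωB97M-V/def2-TZVP in 47, turns in none and is too close to call in 27; this pair is among those counted. Where a further pair of the class comes in, the gap at ωB97M-V/def2-TZVP is estimated as the gap at B3LYP-D3(BJ)/def2-SVP, plus or minus 1.4 kcal/mol in eight cases of ten; a barrier by itself moves by 2.4 kcal/mol in the median, at least twice as far as a gap (0.7 kcal/mol); these numbers are on the change of level alone, not on how true either level is. This pair's gap moves by 1.3 kcal/mol, within the allowance of 1.4 kcal/mol; and the order stands: the lower barrier is the carbamoyl member's at B3LYP-D3(BJ)/def2-SVP and at ωB97M-V/def2-TZVP.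

How often such an estimate holds was counted on some computed cases of the class; for further cases it may hold less often.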